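In `CO[C@@H]1[C@@H](C)[C@H:8]2[C:2](=O)[O:6][C@@H:5]1[CH:3]=[CH:1]2>>O=[C:2]=[O:6].CO[C@@H]1[C@@H](C)[CH:8]=[CH:1][CH:3]=[CH:5]1`, C5 carries the ring oxygen O6 and is joined to C3 and to the carbon bearing the methoxy group. C8 carries the carbonyl carbon C2 and is joined to C1 and to the carbon bearing the methyl group. C1 and C3 share the one carbon-carbon double bond of the reactant, and the lactone unit O6-C2 bridges C5 and C8 across a six-membered carbocycle. The step drawn here, read from left to right, is a retro-Diels-Alder loss of carbon dioxide from the bicyclic adduct of a 2-pyrone and an alkene. Two bonds break, C8-C2 and C5-O6. In the drawing, C8-C1 and C3-C5 gain double-bond character, C1-C3 drops to a single bond, and O6-C2 rises to a double bond.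

From these structures the forecaster reasoned that six electrons would move in a cycle, so the step should pass through one transition state in a single stage with no plateau between the two cleavages. The two breaking bonds were expected to differ. A carbon-oxygen bond to an ester oxygen should be weaker than a carbon-carbon bond, so C5-O6 should stretch first. Positive character developing at C5 would find help from the neighbouring C1-C3 double bond, and negative character on O6 would spread into the carbonyl group. C8-C2 should lag, since it was thought to be the stronger bond and the methyl-bearing carbon next to C8 would offer no special help. The forecaster judged that carbon dioxide and a conjugated diene would make the step moderately favourable, so the transition state should sit roughly midway. The forecaster argued that two sigma bonds would break against only partial pi bond formation at the transition state, and that this cost would set the height of the barrier.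

The level is B3LYP-D3(BJ)/def2-SVP in the gas phase, the energies are given in electronic energy and a barrier is counted from the minimum at the reactant end of the path, unless something else is named. The bond orders are of Wiberg's kind, in the IAO basis and the charges are IAO charges.

Where does the transition state lie? The transition state comes at 51% of the stretch of the path in which the bonds change. C8-C2 and C5-O6 are the bonds to look at there: once 51% of the stretch of the path in which the bonds change lies behind, the electronic energy at B3LYP-D3(BJ)/def2-SVP in the gas phase has come to 31.9 kcal/mol above the minimum at the reactant end of the path; C8-C2 measures 1.77 Å (bond order 0.61), C5-O6 measures 2.20 Å (0.26). The blind forecast that the transition state would be central holds: the two breaking bonds have made 53% of their change in bond order at the transition state, on average: by that measure (under 40% early, over 60% late) it is central; where it lies on the way, in per cent of the stretch, is another measure.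

Do C5-O6 and C8-C2 change together or one after the other? The blind forecast that C5-O6 would change before C8-C2 along the path holds: along the path C8-C2 lags behind C5-O6. In the calculation, C5-O6 reaches half of its change at 38% of the stretch of the path in which the bonds change, and C8-C2 reaches half of its change at 60% of that stretch.

What shape does the whole passage take? The blind forecast that the path would run in one stage holds: along the path the bonds change in one stage.

How high is the climb? The calculation gives a 38.9 kcal/mol barrier at ωB97M-V/def2-TZVP//B3LYP-D3(BJ)/def2-SVP in the gas phase, in electronic energy, above the minimum at the reactant end of the path. Beside it stands a 31.9 kcal/mol barrier at B3LYP-D3(BJ)/def2-SVP in the gas phase, in electronic energy, above the minimum at the reactant end of the path. The blind forecast of 32.0 kcal/mol for the barrier in electronic energy above the minimum at the reactant end of the path at B3LYP-D3(BJ)/def2-SVP in the gas phase turned out 0.1 kcal/mol too high, which counts as a hit.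

Then the bonds to look at are again C8-C2 and C5-O6: once 99% of the stretch of the path in which the bonds change lies behind, the electronic energy at B3LYP-D3(BJ)/def2-SVP in the gas phase has come to 11.5 kcal/mol above the minimum at the reactant end of the path; C8-C2 measures 2.38 Å (bond order 0.09), C5-O6 measures 2.51 Å (0.02). The path goes on beyond the point at 99% of that stretch: the energy there is still 18.2 kcal/mol above the minimum at the product end of the path. The step as a whole shows a -6.7 kcal/mol reaction energy at B3LYP-D3(BJ)/def2-SVP in the gas phase, in electronic energy, between the minima at the two ends of the path.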